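`C=[CH:3]/[N:7]=[C:6](/O)[NH:2]O`

Which bonds change in this step, and what do I keep in mind for its barrier?

Start with the ring of four reacting atoms at the saddle point: N2, C3, N7 and C6. The reaction as drawn is `C=[CH:3]/[N:7]=[C:6](/O)[NH:2]O>>O[C:6]#[N:7].C=[CH:3][NH:2]O`. The steps of one class all share one pattern of changing bonds between the same elements; in this step a carbon-nitrogen bond forms, two carbon-nitrogen bonds break and a carbon-nitrogen double bond becomes a triple bond; the members are steps that start from one molecule, taken from a public data set and computed anew. The class takes in which changing bonds share an atom and leaves out all else in a structure; in size the members go up to 9 non-hydrogen atoms.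

The reactant is a single open chain. C3 is the inner carbon of a vinyl group: it carries one hydrogen, a double bond to the methylene end, and a single bond to N7. N7 has no hydrogen and a double bond to C6. C6 carries a hydroxyl group and a single bond to N2. N2 carries one hydrogen and a hydroxyl group of its own. At C3, C3-N7 breaks and N2-C3 forms. At C6, N2-C6 breaks and C6-N7 rises to a triple bond. The two products are cyanic acid, `[N:7]#[C:6]O`, whose N7 is now a terminal nitrogen, and `C=[CH:3][NH:2]O`, whose N2 now bears the vinyl group through the new bond to C3.

The two barriers are taken from the minimum at the reactant end of the path; one level serves throughout, B3LYP-D3(BJ)/def2-SVP in the gas phase, for geometries and harmonic frequencies too; in this class one molecule passes through the saddle point. The zero-point energy is the vibrational energy left at absolute zero; the saddle point's share less the starting point's is added to the electronic barrier. A correction of -2.9 kcal/mol leads from this step's barrier of 84.8 kcal/mol in electronic energy to 81.9 kcal/mol with zero-point energy. Over 36 counted steps of the class: a median correction of -2.2 kcal/mol, -2.9 kcal/mol to -1.9 kcal/mol for four in five; this step's correction lies at the lower end of that range. To estimate a further step of this class, take 2.2 kcal/mol off its electronic barrier and expect to be within 0.7 kcal/mol, as for at least four in five counted steps. 84.8 kcal/mol less 2.2 kcal/mol leaves 82.6 kcal/mol; computed: 81.9 kcal/mol; the gap, 0.7 kcal/mol, lies inside the margin.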